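Here is the step on our board: `Clc1ccccc1-n1nncc1CC[C:1](c1ccccc1)=[O:2].[IrH+:7]1<-2<-3<-4<-5(<-[cH]6[cH]2[cH]5[cH]3[cH-]46)<-[NH2:5]CC[N:4]1S(=O)(C)=O>>Clc1ccccc1-n1nncc1CC[C@@H:1](c1ccccc1)[OH:2].[Ir+:7]<-1<-2<-3<-45(<-[cH]6[cH]1[cH]4[cH-]3[cH]26)[N:4](CC[NH:5]5)S(=O)(=O)C`. We start at the chlorine on the benzene ring, move to the neighbouring ring carbon, and cross its bond to a nitrogen of the triazole ring. The triazole carbon beside that nitrogen carries an ethylene chain, and the chain ends at C1, which bears a phenyl ring and O2. The step is the reduction of a carbonyl group by an iridium hydride and the amine bound beside it. We reach the metal through the second molecule, where H7 sits on Ir7, and N5 and N4 both bond to Ir7, with H5 on N5. At the start Ir7 carries cyclopentadienyl and a mesylated ethylenediamine. OrbMol v2 (a neural network potential) produced the energies and coordinates. As the drawing has it, C1-H7 and O2-H5 form while Ir7-H7 and N5-H5 break. The whole is neutral, as the charges drawn on the metal and on its ring cancel. The two drawn molecules lie together as a single complex at the start and at the end. The aromatic ring on C1 faces the ring ligand of Ir7, and the opposite arrangement was not computed.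

The forecaster was given the drawing, the kind of step, the method and a note on the starting form, and no number. The forecaster took the ring ligand as pushing electron density onto the metal and keeping H7 hydridic, while the sulfonyl group on N4 pulled density away and made H5 acidic. It pictured one concerted, uneven step in which the hydride led and the proton trailed. It thought the start was already held by a hydrogen bond from H5 to O2 and by a weak contact between the aromatic ring on C1 and the ring ligand, a contact that also helped the saddle point. The forecaster reasoned that charge separation developed in the gas phase as C1 took on the hydride, but that the proton from N5 at once neutralised the negative charge gathering on O2, which led it to a modest barrier, with a small cost from lost conjugation in the aryl ketone and from a slightly less reactive hydride. For the overall energy it weighed the strong new carbon-hydrogen and oxygen-hydrogen bonds against a metal left as an unsaturated amido species, steadied by the sulfonyl group and by nitrogen donation, with the alcohol still hydrogen-bonded to it, and it settled on a step slightly uphill. It placed the saddle point fairly central but leaning towards the start, with the metal-hydrogen bond partly stretched and C1-H7 still long.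

Now we turn to the computed path. OrbMol v2 approximates ωB97M-V/def2-TZVPD; a small network taught at that level on like steps corrected its electronic energies. Electronic energies include no zero-point energy, while a hydrogen moves in this step. The measure is gas-phase electronic energy, from the first minimum. How tall is the step? We read a 24.2 kcal/mol barrier off the path. The start is one located arrangement of the partners, in one conformer, which need not be the lowest. For the barrier the forecast was 9.0 kcal/mol, 15.2 kcal/mol too low. The end lies 7.1 kcal/mol above the start. The guess of 2.0 kcal/mol for the end minus the start ended up 5.1 kcal/mol too low. The path also carries a return barrier of 17.1 kcal/mol.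

Let us take the hydride first. In the reactant form Ir7-H7 is 1.60 Å, at the transition state 1.94 Å. The guess for Ir7-H7 at the saddle, 1.72 Å, turned out 0.22 Å too short. Where has it gone at the top of the path? At the transition state the hydride lies nearer to carbon than to the metal but still bridges both, and the proton is on the move. C1-H7 runs from 1.21 Å at the saddle point to 1.10 Å in the product form. For C1-H7 at the saddle the guess came to 1.58 Å, 0.37 Å too long. Now the other hydrogen. N5-H5 passes from 1.02 Å in the reactant form to 1.14 Å at the transition state. The angle N5-H5-O2 measures 166° at the saddle. The saddle-point length of O2-H5 is left out, as the method fixes it less well. In the product form O2-H5 measures 0.98 Å. Then we look at the frame around these hydrogens. O2-C1 is 1.21 Å in the reactant form, 1.33 Å at the transition state and 1.41 Å in the product form. Ir7-N5 passes from 2.13 Å through 2.09 Å in the transition state to 1.96 Å. Ir7-N4 runs from 2.09 Å in the reactant form to 2.04 Å in the transition state and to 1.99 Å in the product form.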